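This case opens at the reactant end of the path, with the anion `C1C[CH:1]1[C:6](=[O:3])[N-:4][Br:8]`. The molecule carries a three-membered carbon ring. The ring carbon C1 bears the carbonyl carbon C6; C6 carries the oxygen O3 and the nitrogen N4; N4 holds the negative charge and the bromine Br8. C1 also stays bonded to its two ring neighbours, which carry no labels. The step as drawn is `C1C[CH:1]1[C:6](=[O:3])[N-:4][Br:8]>>C1C[CH:1]1[N:4]=[C:6]=[O:3].[Br-:8]`. The step drawn here, read from left to right, is a Hofmann rearrangement of an N-haloamide anion to an isocyanate and a halide ion.

Reading the two sides against each other, C1-N4 forms, C1-C6 breaks and N4-Br8 breaks, so C1 moves its attachment from carbon to nitrogen and the bromine departs as the ion `[Br-]`. C6-N4 rises to a double bond in `[O:3]=[C:6]=[N:4][CH:1]1CC1`, where C1 sits on N4 and C6 stands between N4 and O3. The three-membered ring appears on both sides of the drawing. The structures leave the sequence of these changes open, and the height of the path with it.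

Unless something else is named, an energy here is an electronic energy at B3LYP-D3(BJ)/ma-def2-SVP (with p functions on hydrogen) in a conductor-like polarizable continuum model of water, and a barrier is counted from the minimum at the reactant end of the path; the geometries were optimised in that medium too. By bond order is meant the Wiberg bond order in the IAO basis, by charge the IAO charge.

The atoms to watch are N4 and C1: N4 holds N4-Br8 and receives C1-N4, and C1 holds C1-C6. 26% into the stretch of the path in which the bonds change, the electronic energy at B3LYP-D3(BJ)/ma-def2-SVP (with p functions on hydrogen) in a conductor-like polarizable continuum model of water stands at 12.5 kcal/mol above the minimum at the reactant end of the path; C1-N4 is 2.18 Å long (bond order 0.13), C1-C6 is 1.57 Å long (0.81), N4-Br8 is 2.40 Å long (0.61).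

Where does the transition state lie on this stretch? The transition state comes at 40% of the stretch of the path in which the bonds change. How high does it stand? The computed path has a barrier in electronic energy above the minimum at the reactant end of the path at B3LYP-D3(BJ)/ma-def2-SVP (with p functions on hydrogen) in a conductor-like polarizable continuum model of water that comes to 15.9 kcal/mol. Beside it stands a barrier in electronic energy above the minimum at the reactant end of the path at ωB97M-V/def2-TZVP//B3LYP-D3(BJ)/ma-def2-SVP (with p functions on hydrogen) in a conductor-like polarizable continuum model of water that comes to 19.3 kcal/mol.

How far along are the drawn bonds at that saddle point? The three forming and breaking bonds have made 43% of their change in bond order at the transition state, on average: by that measure (under 40% early, over 60% late) it is central; where it lies on the way, in per cent of the stretch, is another measure. And how does N4-Br8 stand against the two bonds at C1? N4-Br8 is further along than C1-N4 at the transition state, and N4-Br8 is further along than C1-C6 at the transition state.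

Do the bonds change together or one after the other? Along the path C1-N4 lags behind N4-Br8, and along the path N4-Br8 changes before C1-C6. For the pair at C1, the calculation finds that along the path C1-C6 and C1-N4 change together. For the step as a whole, along the path the bonds change in one stage.

On the descent, the bonds to read are again C1-N4, C1-C6 and N4-Br8. 97% into the stretch of the path in which the bonds change, the electronic energy at B3LYP-D3(BJ)/ma-def2-SVP (with p functions on hydrogen) in a conductor-like polarizable continuum model of water stands at 25.0 kcal/mol below the minimum at the reactant end of the path; C1-N4 is 1.48 Å long (bond order 0.90), C1-C6 is 2.14 Å long (0.05), N4-Br8 is 3.13 Å long (0.01). The point at 97% of that stretch is not the path's end: its energy stands 17.4 kcal/mol above the minimum at the product end of the path. For the whole step the calculation gives a reaction energy of -42.4 kcal/mol in electronic energy between the minima at the two ends of the path at B3LYP-D3(BJ)/ma-def2-SVP (with p functions on hydrogen) in a conductor-like polarizable continuum model of water.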